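Start with the dipole, `O=C1CC[N+:1](=[CH2:9])[N-:7]1`. N7 carries the formal negative charge and is bonded to the ring carbonyl carbon and to N1. N1 carries the formal positive charge, and it holds C9, a methylene end, by a double bond. This molecule has a five-membered ring. C9 stands outside that ring.

The alkene, `C[C:6](C=O)=[CH2:2]`, has its double bond between C2 and C6. C2 is a bare methylene end. C6 carries two groups, a methyl group and a formyl group, so the two ends of this double bond differ in what they bear.

The whole step, as drawn, is `O=C1CC[N+:1](=[CH2:9])[N-:7]1.C[C:6](C=O)=[CH2:2]>>C[C@@:6]1(C=O)[N:7]2C(=O)CC[N:1]2[CH2:9][CH2:2]1`. As drawn, from left to right, this step is a 1,3-dipolar cycloaddition of an azomethine imine to an alkene.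

The drawing pairs C9 with C2 and N7 with C6: two bonds form, C9-C2 and N7-C6. C9-N1 drops to a single bond, and C2-C6 drops to a single bond. N1 and N7 stay bonded to each other. C6 becomes a stereocentre in `C[C@:6]1(C=O)[CH2:2][CH2:9][N:1]2CCC(=O)[N:7]21`, holding N7, C2, the methyl group and the formyl group.

Now for the path itself. Unless the sentence names something else, read every energy as electronic energy at B3LYP-D3(BJ)/def2-SVP in the gas phase and every barrier as measured from the complex of the two partners. Along with that, bond orders are Wiberg bond orders in the IAO basis. The atoms to look at are C9 and C2, and N7 and C6. 1% of the way along the stretch of the path in which the bonds change, the electronic energy at B3LYP-D3(BJ)/def2-SVP in the gas phase lies 2.8 kcal/mol above the complex of the two partners; C9-C2 measures 2.63 Å (bond order 0.10), N7-C6 measures 2.76 Å (0.04).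

Where on this stretch does the transition state lie? The transition state lies at 28% of the stretch of the path in which the bonds change. Its shape is endo, with the formyl group s-cis to the C2-C6 double bond.

How high does it stand? Here the climb comes out as a barrier of 7.3 kcal/mol at B3LYP-D3(BJ)/def2-SVP in the gas phase, in electronic energy, above the complex of the two partners. Beside it stands a barrier of 12.1 kcal/mol at ωB97M-V/def2-TZVP//B3LYP-D3(BJ)/def2-SVP in the gas phase, in electronic energy, above the complex of the two partners.

Which of the two new bonds has come further at the transition state? C9-C2 is further along than N7-C6 at the transition state.

How far have the two forming bonds come between them at that point? The two forming bonds have made 30% of their change in bond order at the transition state, on average: by that measure (under 40% early, over 60% late) it is early; where it lies on the way, in per cent of the stretch, is another measure.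

Do C9-C2 and N7-C6 change together or one after the other? Along the path C9-C2 changes before N7-C6. C9-C2 is half changed at 30% of the stretch of the path in which the bonds change, and N7-C6 is half changed at 70% of that stretch. The path runs in two stages through a single transition state, with no minimum between them.

Look once more at C9-C2 and N7-C6. 51% of the way along the stretch of the path in which the bonds change, the electronic energy at B3LYP-D3(BJ)/def2-SVP in the gas phase lies 0.3 kcal/mol above the complex of the two partners; C9-C2 measures 1.62 Å (bond order 0.87), N7-C6 measures 2.36 Å (0.30).

The point at 51% of that stretch is not the path's end: its energy stands 25.3 kcal/mol above the minimum at the product end of the path. The calculation gives a -25.0 kcal/mol reaction energy at B3LYP-D3(BJ)/def2-SVP in the gas phase, in electronic energy, between the minima at the two ends of the path.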